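Student: How high does the barrier of this fragmentation come out, and what does its transition state look like next to a forecast made from the structures alone?

Let us begin with what the forecaster could see. It had the drawn reaction, `[H]/N=[C:6](/C)[CH:8](O)[C:5](=[O:4])[NH2:1]>>O[CH:8]=[C:5]=[O:4].[H]/N=[C:6](/C)[NH2:1]`, the list of bonds that change, the level and the medium. It had no number of the calculation: no energy, no length, no bond order.

The drawing itself says a good deal. In the reactant `[H]/N=[C:6](/C)[CH:8](O)[C:5](=[O:4])[NH2:1]` the carbon C8 carries a hydroxyl group and is joined both to the imine carbon C6 and to the amide carbon C5. The amide nitrogen N1 sits on C5. In the step C6-N1 forms, C8-C6 breaks and C5-N1 breaks. The molecule therefore splits in two, into `O[CH:8]=[C:5]=[O:4]` and `[H]/N=[C:6](/C)[NH2:1]`. The reacting atoms N1, C5, C8 and C6 close a ring of four atoms at the transition state.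

From this the forecaster reasoned toward a costly step. It reasoned that a ring of four atoms should give poor overlap for moving the nitrogen from one carbon to the other. It argued that N1 is tied into the conjugation of the amide, so pulling it off C5 should cost energy that no new bond yet pays back. The forecaster thought that building the cumulated product from a saturated carbon would be costly as well. It also judged that splitting one neutral molecule into two should cost energy overall, so the transition state was expected to be late. The forecaster pictured the amide bond to nitrogen as strongly stretched there, and it pictured the new bond to C6 as already substantially made.

Now to the calculation, starting with the geometry. The amide bond starts as C5-N1 measuring 1.35 Å at the reactant end of the path, and the carbon-carbon bond as C8-C6 measuring 1.53 Å. The saddle point shows C6-N1 at 1.84 Å and C8-C6 at 2.30 Å and C5-N1 at 1.49 Å at the transition state. In the finished product the calculation gives C6-N1 measuring 1.38 Å at the product end of the path. The saddle point has a single imaginary frequency of 562i cm-1, and in that motion C6-N1 makes up 79% of the stretching of the three forming and breaking bonds in the imaginary mode.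

Lengths alone leave open how much bonding is present, and for that a convention is needed: by bond order is meant the Wiberg bond order in the IAO basis, by charge the IAO charge, at B3LYP-D3(BJ)/def2-SVP. On this scale C8-C6 has made 73% of its change in bond order at the transition state, while C6-N1 has made 41% of its change in bond order. For the amide bond, C5-N1 has made 32% of its change in bond order. Between the two breaking bonds, the bond order of C8-C6 at the transition state, 0.26, is smaller than that of C5-N1, 0.86. Over the whole set, on average the three forming and breaking bonds stand at 49% of their change in bond order at the transition state. As for the course of the reaction, the path runs in one stage.

The question of height remains, and it needs its own convention: the level is ωB97M-V/def2-TZVP//B3LYP-D3(BJ)/def2-SVP in the gas phase and the energies are given in electronic energy, unless something else is named; a barrier is counted from the minimum at the reactant end of the path. The calculation gives a barrier of 82.6 kcal/mol in electronic energy above the minimum at the reactant end of the path at ωB97M-V/def2-TZVP//B3LYP-D3(BJ)/def2-SVP in the gas phase. For the fragmentation as a whole it gives a reaction energy of 45.6 kcal/mol in electronic energy between the minima at the two ends of the path at ωB97M-V/def2-TZVP//B3LYP-D3(BJ)/def2-SVP in the gas phase.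

With that, each item of the forecast can be taken in turn. On the height: the blind forecast of 58.0 kcal/mol for the barrier in electronic energy above the minimum at the reactant end of the path at ωB97M-V/def2-TZVP//B3LYP-D3(BJ)/def2-SVP in the gas phase came out 24.6 kcal/mol too low. On the place of the saddle point along the path: the blind forecast that the transition state would be late does not hold: the transition state is central. On the bond from nitrogen to the imine carbon: the blind forecast of 1.65 Å for C6-N1 at the transition state came out 0.19 Å too short. On the amide bond: the forecast of 2.00 Å for C5-N1 came out 0.51 Å too long.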